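We begin with what the forecaster could see: the structures, the bonds that change, the level, the medium and the question asked, and it saw no number of the calculation. Here is the drawing that it had, and that we have on the board now: `O=[C:7]1[N:5](Cc2ccoc2)[C:8](=O)[N:9]1Cc1ccoc1>>O=[C:7]=[N:5]Cc1ccoc1.O=[C:8]=[N:9]Cc1ccoc1`. As drawn, from left to right, this step is an uncatalysed gas-phase cycloreversion of an isocyanate dimer (a 1,3-diazetidine-2,4-dione).

Let us read that drawing slowly. The reactant is a four-membered ring in which two nitrogens alternate with two carbonyl carbons, and each nitrogen carries a methylene group leading to a furan ring. Two ring bonds break, N5-C8 and C7-N9. In the same step N5-C7 rises to a double bond, and N9-C8 rises to a double bond. Each product is `O=C=NCc1ccoc1`, and the two that leave are the same molecule.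

Now we follow the forecaster from those structures. The forecaster reasoned that both breaking bonds would have to stretch before the cumulated systems of the products could form, and it judged the height of the barrier from that. The forecaster expected one bond to run ahead of the other, and it pictured both at the saddle point as lying beyond a normal single bond and short of full separation. The forecaster judged the step to be mildly uphill in free energy and the two bonds to be partly broken, so it concluded that the saddle point would be central.

Now we turn to the calculation, and to the height of the climb. One convention comes ahead of any energy: energies are given in free energy (low modes after Grimme, 1 M) at ωB97M-V/def2-TZVP//B3LYP-D3(BJ)/def2-SVP in the gas phase, unless something else is named, and a barrier is counted from the minimum at the reactant end of the path. With the saddle point and the minima on both sides kept as optimised at B3LYP-D3(BJ)/def2-SVP, the barrier in free energy (low modes after Grimme, 1 M) above the minimum at the reactant end of the path in the gas phase comes to 35.1 kcal/mol at B3LYP-D3(BJ)/def2-SVP, 33.8 kcal/mol at B3LYP-D3(BJ)/6-31G(d), 35.2 kcal/mol at M06-2X/6-311+G(d,p), 34.9 kcal/mol at M06-2X/def2-TZVP and 36.0 kcal/mol at ωB97M-V/def2-TZVP. The blind forecast of 38.0 kcal/mol for the barrier in free energy (low modes after Grimme, 1 M) above the minimum at the reactant end of the path at ωB97M-V/def2-TZVP//B3LYP-D3(BJ)/def2-SVP in the gas phase lies 2.0 kcal/mol over the calculated value and counts as a hit. For the step from end to end, the calculation has a 7.7 kcal/mol reaction energy in free energy (low modes after Grimme, 1 M) between the minima at the two ends of the path at ωB97M-V/def2-TZVP//B3LYP-D3(BJ)/def2-SVP in the gas phase.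

Next come the two breaking bonds, one at a time. The reactant ring has an N5-C8 distance of 1.42 Å at the reactant end of the path, and the optimised saddle point has an N5-C8 distance of 1.70 Å at the transition state. The forecast of 2.25 Å for N5-C8 is 0.55 Å longer than the calculated value. The other breaking bond goes up on the board beside it. Here the reactant ring has a C7-N9 distance of 1.42 Å at the reactant end of the path, and the saddle point has a C7-N9 distance of 2.34 Å at the transition state. Keeping to this same bond, the forecast of 2.05 Å for C7-N9 is 0.29 Å shorter than the calculated value.

How far has each bond come at that point? We need one more convention for this: by bond order is meant the Wiberg bond order in the IAO basis, by charge the IAO charge, at B3LYP-D3(BJ)/def2-SVP. The saddle point shows N5-C8 with a bond order of 0.54 at the transition state and C7-N9 with a bond order of 0.13. Beside them stand N5-C7 with a bond order of 1.60 and N9-C8 with a bond order of 1.59.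

Let us write the charges on the ring atoms next to these. On the nitrogens, the reactant has N5 with a charge of -0.25 e at the reactant end of the path and N9 with a charge of -0.25 e. The saddle point has N5 with a charge of -0.22 e at the transition state and N9 with a charge of -0.46 e. On the carbons, the reactant has C7 with a charge of 0.51 e at the reactant end of the path and C8 with a charge of 0.52 e. The saddle point has C7 with a charge of 0.58 e at the transition state and C8 with a charge of 0.48 e.

What remains is the shape of the path and the place of the saddle point on it. The path has a single stage, and along the path C7-N9 changes before N5-C8. For the pair of breaking bonds, the saddle point has a synchronicity of 0.69 at the transition state. N5-C8 has made 46% of its change in bond order at the transition state, and C7-N9 has made 87% of its change in bond order. On average the two breaking bonds stand at 67% of their change in bond order. The blind forecast that the transition state would be central does not hold: the saddle point is late.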